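`C[C:3]1(C)[CH:6]=[C:1](C#N)[CH:5]=[CH:9][S:2]1`

Start with what sits around the bond that has to go. C3 carries two methyl groups and is joined to S2 on one side and to C6 on the other. C6 bears one hydrogen and has a double bond to C1, and C1 carries the cyano group. On the sulfur side, S2 is joined to C9, and C9 has a double bond to C5. The six ring atoms close up through the single bond between C5 and C1.

The reaction as drawn is `C[C:3]1(C)[CH:6]=[C:1](C#N)[CH:5]=[CH:9][S:2]1>>C[C:3](C)=[CH:6]/[C:1](C#N)=[CH:5]\[CH:9]=[S:2]`. As drawn, from left to right, this step is a six-electron ring opening of a 2H-thiopyran, in which the bond from sulfur to the saturated ring carbon breaks, to an open-chain thiocarbonyl compound with a cis middle double bond.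

Reading across the drawing, S2-C3 breaks. S2-C9 rises to a double bond, C3-C6 rises to a double bond and C1-C5 rises to a double bond. C6-C1 drops to a single bond and C5-C9 drops to a single bond. In the open chain, C3 keeps its two methyl groups and C1 keeps the cyano group.

Anyone holding this ring in a flask wants some plain answers. How high is the climb to the saddle point? From where is that climb counted? How far does the number move when the energies are redone by other methods on the same geometries? And where does the step end?

To put figures on this, the level is ωB97M-V/def2-TZVP//B3LYP-D3(BJ)/def2-SVP in the gas phase, the energies are given in electronic energy and a barrier is counted from the reactant at its lowest located minimum, unless something else is named. For this ring, the calculation finds a barrier of 31.9 kcal/mol above the reactant at its lowest located minimum, in electronic energy at ωB97M-V/def2-TZVP//B3LYP-D3(BJ)/def2-SVP in the gas phase.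

Any barrier needs a starting point, and this path offers a second one: the minimum that it reaches at its reactant end. The count from there comes out as a barrier of 31.9 kcal/mol above the minimum at the reactant end of the path, in electronic energy at ωB97M-V/def2-TZVP//B3LYP-D3(BJ)/def2-SVP in the gas phase.

Now the method. The geometries stay as they are, and only the energies on top of them are redone. The barrier in electronic energy above the reactant at its lowest located minimum in the gas phase, always with the saddle point and the minima on both sides as optimised at B3LYP-D3(BJ)/def2-SVP, comes to 23.4 kcal/mol at B3LYP-D3(BJ)/def2-SVP, 29.5 kcal/mol at M06-2X/6-311+G(d,p), 29.3 kcal/mol at ωB97X-D/6-311+G(d,p), 30.6 kcal/mol at ωB97X-D/def2-TZVP and 31.9 kcal/mol at ωB97M-V/def2-TZVP.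

Each of these can also be read as a shift against the method that produced the geometries. Taking the shifts one at a time, in electronic energy in the gas phase, the change from B3LYP-D3(BJ)/def2-SVP to M06-2X/6-311+G(d,p)//B3LYP-D3(BJ)/def2-SVP raises the barrier, counted from the reactant at its lowest located minimum, by 6.1 kcal/mol. Then, in electronic energy in the gas phase, the change from B3LYP-D3(BJ)/def2-SVP to ωB97X-D/6-311+G(d,p)//B3LYP-D3(BJ)/def2-SVP raises the barrier, counted from the reactant at its lowest located minimum, by 5.9 kcal/mol. Last of these, in electronic energy in the gas phase, the change from B3LYP-D3(BJ)/def2-SVP to ωB97X-D/def2-TZVP//B3LYP-D3(BJ)/def2-SVP raises the barrier, counted from the reactant at its lowest located minimum, by 7.2 kcal/mol.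

That leaves the far end of the path, the open-chain thiocarbonyl compound.

The step has a reaction energy of 25.6 kcal/mol between the minima at the two ends of the path, in electronic energy at ωB97M-V/def2-TZVP//B3LYP-D3(BJ)/def2-SVP in the gas phase.

The step also has a reaction energy of 19.2 kcal/mol between the minima at the two ends of the path, in electronic energy at B3LYP-D3(BJ)/def2-SVP in the gas phase.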